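The bicycle `O=C(c1ccc([N+](=O)[O-])cc1)[C@H]1C[C@@H:7]2[N:1]=[N:4][C@H:9]1[CH:8]=[N:6]2` has C7 and C9 as its two bridgeheads, joined by three bridges of two atoms each. One bridge is the doubly bonded pair N1 and N4, a second is the doubly bonded pair C8 and N6, and the third is a pair of ring carbons. C9 is bonded to N4, to C8 and to the ring carbon that bears the para-nitrobenzoyl group. C7 is bonded to N1, to N6 and to the methylene carbon of that third bridge.

What happens to this skeleton? The step as drawn is `O=C(c1ccc([N+](=O)[O-])cc1)[C@H]1C[C@@H:7]2[N:1]=[N:4][C@H:9]1[CH:8]=[N:6]2>>O=C(c1ccc([N+](=O)[O-])cc1)[C@H]1C[CH:7]=[N:6][CH:8]=[CH:9]1.[N:4]#[N:1]`.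

The step drawn here, read from left to right, is a retro-Diels-Alder loss of dinitrogen from the bicyclic adduct of an azine and an alkene.

C9-N4 breaks and N1-C7 breaks. The pair N1 and N4 leaves as `N#N`, and the six-membered ring `O=C(c1ccc([N+](=O)[O-])cc1)[C@@H]1[CH:9]=[CH:8][N:6]=[CH:7]C1` remains, still with its para-nitrobenzoyl group. In that ring, C9-C8 rises to a double bond, C7-N6 rises to a double bond, and N6-C8 drops to a single bond.

How high is the barrier to this loss, and what is the energy of the whole step? The saddle point and the minima on both sides were optimised at B3LYP-D3(BJ)/def2-SVP. Unless something else is named, an energy here is an electronic energy at B3LYP-D3(BJ)/def2-SVP in the gas phase, and a barrier is counted from the reactant at its lowest located minimum. The calculation finds a barrier in electronic energy above the reactant at its lowest located minimum at B3LYP-D3(BJ)/def2-SVP in the gas phase that comes to 7.8 kcal/mol. Beside it stands a reaction energy in electronic energy between the separate, relaxed molecules of the two sides at B3LYP-D3(BJ)/def2-SVP in the gas phase that comes to -30.5 kcal/mol.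

What does B3LYP/def2-SVP give on those same structures? This step has a barrier in electronic energy above the reactant at its lowest located minimum at B3LYP/def2-SVP//B3LYP-D3(BJ)/def2-SVP in the gas phase that comes to 7.3 kcal/mol. For the two sides there is a reaction energy in electronic energy between the separate, relaxed molecules of the two sides at B3LYP/def2-SVP//B3LYP-D3(BJ)/def2-SVP in the gas phase that comes to -35.3 kcal/mol. Going from B3LYP-D3(BJ)/def2-SVP to B3LYP/def2-SVP//B3LYP-D3(BJ)/def2-SVP, in electronic energy in the gas phase, moves the barrier, counted from the reactant at its lowest located minimum, by 0.4 kcal/mol, which counts as about the same.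

Now the basis set is exchanged. What comes out at B3LYP/6-31G(d)? The saddle point now lies at a barrier in electronic energy above the reactant at its lowest located minimum at B3LYP/6-31G(d)//B3LYP-D3(BJ)/def2-SVP in the gas phase that comes to 7.2 kcal/mol. The two sides are separated by a reaction energy in electronic energy between the separate, relaxed molecules of the two sides at B3LYP/6-31G(d)//B3LYP-D3(BJ)/def2-SVP in the gas phase that comes to -33.1 kcal/mol. Going from B3LYP-D3(BJ)/def2-SVP to B3LYP/6-31G(d)//B3LYP-D3(BJ)/def2-SVP, in electronic energy in the gas phase, moves the barrier, counted from the reactant at its lowest located minimum, by 0.5 kcal/mol, which counts as about the same.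

The same basis set can carry another functional, and the structures stay as they are. What does M06-2X/6-31G(d) give for the loss of dinitrogen? The step here shows a barrier in electronic energy above the reactant at its lowest located minimum at M06-2X/6-31G(d)//B3LYP-D3(BJ)/def2-SVP in the gas phase that comes to 11.2 kcal/mol. Its two sides have a reaction energy in electronic energy between the separate, relaxed molecules of the two sides at M06-2X/6-31G(d)//B3LYP-D3(BJ)/def2-SVP in the gas phase that comes to -29.1 kcal/mol. Going from B3LYP-D3(BJ)/def2-SVP to M06-2X/6-31G(d)//B3LYP-D3(BJ)/def2-SVP, in electronic energy in the gas phase, raises the barrier, counted from the reactant at its lowest located minimum, by 3.5 kcal/mol.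

One functional remains, with two basis sets. What stands at ωB97X-D/def2-SVP? The calculation has a barrier in electronic energy above the reactant at its lowest located minimum at ωB97X-D/def2-SVP//B3LYP-D3(BJ)/def2-SVP in the gas phase that comes to 12.8 kcal/mol. With it goes a reaction energy in electronic energy between the separate, relaxed molecules of the two sides at ωB97X-D/def2-SVP//B3LYP-D3(BJ)/def2-SVP in the gas phase that comes to -28.8 kcal/mol. Going from B3LYP-D3(BJ)/def2-SVP to ωB97X-D/def2-SVP//B3LYP-D3(BJ)/def2-SVP, in electronic energy in the gas phase, raises the barrier, counted from the reactant at its lowest located minimum, by 5.1 kcal/mol.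

And at ωB97X-D/def2-TZVP, the last level of the series? The bicycle and its saddle point have a barrier in electronic energy above the reactant at its lowest located minimum at ωB97X-D/def2-TZVP//B3LYP-D3(BJ)/def2-SVP in the gas phase that comes to 11.8 kcal/mol. For the two sides there stands a reaction energy in electronic energy between the separate, relaxed molecules of the two sides at ωB97X-D/def2-TZVP//B3LYP-D3(BJ)/def2-SVP in the gas phase that comes to -33.7 kcal/mol. Going from B3LYP-D3(BJ)/def2-SVP to ωB97X-D/def2-TZVP//B3LYP-D3(BJ)/def2-SVP, in electronic energy in the gas phase, raises the barrier, counted from the reactant at its lowest located minimum, by 4.0 kcal/mol.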